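The forecaster could see the drawn structures, the list of bonds that change, and the method to be used; it could see no energy, no distance and no bond order. What the drawings show is plain enough. The starting material `C[C@H:5]1C[NH:1][C:7](=O)[O:9]1` is a five-membered ring in which N1 and O9 both sit on the carbonyl carbon C7, and O9 is also joined to C5, the ring carbon that carries the methyl group. The products are `C[C@H:5]1C[NH:1]1`, a three-membered ring, and `O=[C:7]=[O:9]`. To get from one side to the other, C5-O9 breaks, N1-C7 breaks, and C5-N1 forms. The whole change is `C[C@H:5]1C[NH:1][C:7](=O)[O:9]1>>C[C@H:5]1C[NH:1]1.O=[C:7]=[O:9]`.

From these drawings the forecaster reasoned that the nitrogen would be a poor partner for attack on a saturated carbon. It thought, mistakenly, that the carbonyl carbon would be reluctant to let the oxygen act as a leaving group; the carbonyl group in fact helps O9 leave C5 by delocalising the developing negative charge. The forecaster judged that the methyl group on C5 might help by supporting some positive character there. With no acid, base or metal to assist, it expected a very demanding climb all the same. The forecaster argued that the product side should lie above the starting material in energy, and it reasoned that the saddle point should therefore look like the products. On the distances, it expected C5-O9 to be largely gone and C5-N1 to be largely made, with the breaking contact guessed to be somewhat the longer of the two.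

Now to the optimised geometry, beginning with the bond that closes the small ring. The saddle point has C5-N1 measuring 2.10 Å at the transition state, against C5-N1 measuring 1.47 Å at the product end of the path. The blind forecast of 2.05 Å for C5-N1 at the transition state came out 0.05 Å too short, which counts as a hit. The next contact to look at is the one between the methyl-bearing carbon and the ring oxygen. The ring starts with C5-O9 measuring 1.44 Å at the reactant end of the path, and the computed saddle point shows C5-O9 measuring 2.54 Å at the transition state. For this separation, the forecast of 2.15 Å for C5-O9 came out 0.39 Å too short. The third bond is the one between nitrogen and the carbonyl carbon, where the structures have N1-C7 measuring 1.38 Å at the reactant end of the path and N1-C7 measuring 1.49 Å at the transition state. The reacting atoms form a ring of four atoms at this point, and the structure carries a single imaginary frequency of 439i cm-1. Within that vibration, C5-O9 makes up 59% of the stretching of the three forming and breaking bonds in the imaginary mode, while C5-N1 makes up 33% of the stretching of the three forming and breaking bonds in the imaginary mode.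

Distances tell only part of how far each bond has come. A note on definitions: bond orders are Wiberg bond orders in the IAO basis and charges are IAO charges, at B3LYP-D3(BJ)/def2-SVP. By that count, C5-O9 has made 87% of its change in bond order at the transition state, and C5-N1 has made 44% of its change in bond order. For the bond to the carbonyl carbon, N1-C7 has made 25% of its change in bond order. Over the set, the three forming and breaking bonds have made 52% of their change in bond order on average. As to where the saddle point sits between the two ends, the blind forecast that the transition state would be late does not hold: this is a central transition state.

That leaves the height of the climb. A word on conventions comes before it: energies are given in electronic energy at ωB97M-V/def2-TZVP//B3LYP-D3(BJ)/def2-SVP in the gas phase, unless something else is named, and a barrier is counted from the minimum at the reactant end of the path. The two ends of the path are separated by a reaction energy of 19.5 kcal/mol in electronic energy between the minima at the two ends of the path at ωB97M-V/def2-TZVP//B3LYP-D3(BJ)/def2-SVP in the gas phase. The calculation finds a barrier in electronic energy above the minimum at the reactant end of the path at ωB97M-V/def2-TZVP//B3LYP-D3(BJ)/def2-SVP in the gas phase that comes to 75.5 kcal/mol. The blind forecast of 56.0 kcal/mol for the barrier in electronic energy above the minimum at the reactant end of the path at ωB97M-V/def2-TZVP//B3LYP-D3(BJ)/def2-SVP in the gas phase came out 19.5 kcal/mol too low.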